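`C[C@H:8]1[CH:9]=[C:1](C(F)(F)F)[CH2:6][S:2]1(=O)=O`

Do C8-S2 and C6-S2 both have to break in `C[C@H:8]1[CH:9]=[C:1](C(F)(F)F)[CH2:6][S:2]1(=O)=O>>C/[CH:8]=[CH:9]\[C:1](C(F)(F)F)=[CH2:6].O=[S:2]=O`?

As drawn, from left to right, this step is a cheletropic loss of sulfur dioxide from a 3-sulfolene to a diene.

What is the molecule on the left? The reactant `C[C@H:8]1[CH:9]=[C:1](C(F)(F)F)[CH2:6][S:2]1(=O)=O` is a five-membered ring of four carbons and one sulfur, and the ring holds one carbon-carbon double bond. Its atoms run from S2 to C8, C9, C1 and C6, and C6 closes back onto S2. The double bond lies between C9 and C1, and S2 bears two oxygens.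

What stands on the right? There are two separate molecules, the open-chain diene `[CH2:6]=[C:1](/[CH:9]=[CH:8]\C)C(F)(F)F` and sulfur dioxide `O=[S:2]=O`. C8-S2 breaks and C6-S2 breaks, which answers the opening question: S2 and its two oxygens make up the small molecule.

Which bonds are new among the carbons? No pair of atoms becomes newly bonded. C8-C9 rises to a double bond, C1-C6 rises to a double bond, and C9-C1 drops to a single bond.

What sits at the four carbons? C8 carries a methyl group and one hydrogen, and it is a stereocentre as drawn in the reactant. C9 carries one hydrogen, C1 the trifluoromethyl group, and C6 two hydrogens, which make it a methylene end in the diene. Across C8-C9, the diene is drawn cis.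

A reaction energy is the difference between the separate, relaxed molecules of the two sides; one set of geometries, optimised at B3LYP-D3(BJ)/def2-SVP, serves both levels; the energies are electronic, in the gas phase.

For this step the calculation gives a reaction energy of 3.2 kcal/mol at B3LYP/def2-SVP and of 10.4 kcal/mol at B3LYP-D3(BJ)/def2-SVP; that is a shift of +7.2 kcal/mol.

In this class, with 493 steps counted, the shift has a median of +7.6 kcal/mol, eight of ten from +6.3 kcal/mol to +10.1 kcal/mol; this step, one of those counted, lies inside that span.

Given a further step of the class, its reaction energy at B3LYP/def2-SVP plus 7.6 kcal/mol stands for the one at B3LYP-D3(BJ)/def2-SVP; 2.5 kcal/mol is the margin (how far that span reaches from its median); what the margin covers is the shift's spread among the counted steps, not the error of either level.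

On this step: 3.2 kcal/mol plus 7.6 kcal/mol gives 10.8 kcal/mol, against 10.4 kcal/mol at B3LYP-D3(BJ)/def2-SVP, 0.4 kcal/mol away, inside the margin. B3LYP-D3(BJ)/def2-SVP puts this step's reaction energy too low: on the same geometries ωB97M-V/def2-TZVP gives +18.6 kcal/mol.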